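Which number is the barrier of this step, when one saddle point gets quoted at several heights?

Begin with the structures as drawn: `C[N:8]=[N+:5]=[N-:9].N#Cc1cccc([C:1]#[CH:2])c1>>C[n:8]1[n:5][n:9][cH:2][c:1]1-c1cccc(C#N)c1`. The azide carries a methyl group on N8, while N5 in the middle bears the formal plus charge and N9 at the end bears the formal minus charge. On the alkyne, C1 bears a benzene ring with a cyano group meta to it, and C2 bears a hydrogen. Two bonds form, N8-C1 and N9-C2. The product `Cn1nncc1-c1cccc(C#N)c1` has a five-membered ring of three nitrogens and two carbons, with the methyl group and the benzene ring on neighbouring ring atoms. As drawn, from left to right, this step is a 1,3-dipolar cycloaddition of an azide to an alkyne.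

Now the open questions. How high does the saddle point stand above the two separated molecules? How does that height move from one kind of energy to the next? And where does the step end?

A convention comes before any height: what follows is electronic energy at ωB97M-V/def2-TZVP on geometries from B3LYP-D3(BJ)/def2-SVP in the gas phase wherever nothing else is named, with each barrier counted from the separated molecules. Counted that way, the calculation gives a barrier of 18.7 kcal/mol in electronic energy above the separated molecules at ωB97M-V/def2-TZVP//B3LYP-D3(BJ)/def2-SVP in the gas phase. That is one correct answer to your question, and the others belong to the same saddle point.

Take zero-point energy next. The step then shows a barrier of 19.4 kcal/mol in electronic energy with zero-point energy above the separated molecules at ωB97M-V/def2-TZVP//B3LYP-D3(BJ)/def2-SVP in the gas phase. Enthalpy is the next kind, and here the calculation has a barrier of 19.0 kcal/mol in enthalpy above the separated molecules at ωB97M-V/def2-TZVP//B3LYP-D3(BJ)/def2-SVP in the gas phase. Free energy comes after that. In the harmonic treatment the step shows a barrier of 31.4 kcal/mol in free energy (harmonic, 1 atm) above the separated molecules at ωB97M-V/def2-TZVP//B3LYP-D3(BJ)/def2-SVP in the gas phase.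

The treatment of low modes after Grimme gives each vibration an entropy between that of a harmonic oscillator and that of a free rotor, closer to the rotor the softer the vibration, while zero-point energy and enthalpy stay harmonic. With that treatment the same saddle point carries a barrier of 32.3 kcal/mol in free energy (low modes after Grimme, 1 atm) above the separated molecules at ωB97M-V/def2-TZVP//B3LYP-D3(BJ)/def2-SVP in the gas phase.

The standard state is the remaining choice. For harmonic modes the step then has a barrier of 29.5 kcal/mol in free energy (harmonic, 1 M) above the separated molecules at ωB97M-V/def2-TZVP//B3LYP-D3(BJ)/def2-SVP in the gas phase. For the treatment after Grimme the calculation arrives at a barrier of 30.4 kcal/mol in free energy (low modes after Grimme, 1 M) above the separated molecules at ωB97M-V/def2-TZVP//B3LYP-D3(BJ)/def2-SVP in the gas phase.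

Now for where the step leads. The path closes with a reaction energy in electronic energy between the minima at the two ends of the path at B3LYP-D3(BJ)/def2-SVP in the gas phase that comes to -67.5 kcal/mol. The calculation also has a reaction energy in electronic energy between the minima at the two ends of the path at ωB97M-V/def2-TZVP//B3LYP-D3(BJ)/def2-SVP in the gas phase that comes to -69.4 kcal/mol.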